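`Clc1ccc([N:4]=[N+:3]=[N-:6])cc1.c1cc([C:8]#[CH:9])co1`

We have two bonds to make, N4-C9 and N6-C8, and as drawn we have none to break. Let us put the whole change on the board: `Clc1ccc([N:4]=[N+:3]=[N-:6])cc1.c1cc([C:8]#[CH:9])co1>>Clc1ccc(-[n:4]2[n:3][n:6][c:8](-c3ccoc3)[cH:9]2)cc1`. As drawn, from left to right, this step is a 1,3-dipolar cycloaddition of an azide to an alkyne.

On the left stands the azide `[N-:6]=[N+:3]=[N:4]c1ccc(Cl)cc1`, and beside it the alkyne `[CH:9]#[C:8]c1ccoc1`. We read the azide chain atom by atom. N4 is the nitrogen that carries the chlorophenyl ring, N3 sits in the middle with the formal positive charge, and N6 is the terminal nitrogen with the formal negative charge. N4-N3 and N3-N6 are both drawn as double bonds. In the alkyne, C8 carries the furan ring and C9 is the terminal carbon with its hydrogen, and the two are joined by the triple bond C9-C8.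

Now the pairing. N4 bonds to C9 and N6 bonds to C8, so the atoms N4, N3, N6, C8 and C9 close into a ring of five. The product we write down is `Clc1ccc(-[n:4]2[cH:9][c:8](-c3ccoc3)[n:6][n:3]2)cc1`, with the chlorophenyl ring on N4, the furan ring on C8 and the hydrogen on C9.

We settle our terms next. For this walk, energies are given in electronic energy at B3LYP-D3(BJ)/def2-SVP in the gas phase and a barrier is counted from the complex of the two partners, unless something else is named. Likewise, the charges are IAO charges and the bond orders are of Wiberg's kind, in the IAO basis.

We keep our eyes on the two pairs, N4 with C9 and N6 with C8. In the calculation, 25% into the stretch of the path in which the bonds change, the electronic energy at B3LYP-D3(BJ)/def2-SVP in the gas phase stands at 21.3 kcal/mol above the complex of the two partners; N4-C9 is 2.25 Å long (bond order 0.21), N6-C8 is 2.27 Å long (0.22).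

Where along this stretch does the transition state lie? The transition state is reached at 31% of the stretch of the path in which the bonds change.

How high does it stand? The calculation gives a 21.7 kcal/mol barrier at B3LYP-D3(BJ)/def2-SVP in the gas phase, in electronic energy, above the complex of the two partners. Next to it we set a 25.8 kcal/mol barrier at ωB97M-V/def2-TZVP//B3LYP-D3(BJ)/def2-SVP in the gas phase, in electronic energy, above the complex of the two partners.

How far have the two new bonds come at that transition state? The two forming bonds have made 22% of their change in bond order at the transition state, on average: by that measure (under 40% early, over 60% late) it is early; where it lies on the way, in per cent of the stretch, is another measure.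

The path runs in one stage.

Back to N4-C9 and N6-C8, the two pairs on our board. 77% into the stretch of the path in which the bonds change, the electronic energy at B3LYP-D3(BJ)/def2-SVP in the gas phase stands at 14.6 kcal/mol below the complex of the two partners; N4-C9 is 1.71 Å long (bond order 0.90), N6-C8 is 1.63 Å long (0.97).

The path goes on beyond the point at 77% of that stretch: the energy there is still 49.0 kcal/mol above the minimum at the product end of the path. The reaction as a whole comes to a -63.6 kcal/mol reaction energy at B3LYP-D3(BJ)/def2-SVP in the gas phase, in electronic energy, between the minima at the two ends of the path.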